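Every bond stays in place across this step: the benzene ring with its chlorine and nitrile, the cyclopentyl group and the far piperidine with its hydroxyl all look the same on both sides, and start and end share this drawing: `N#Cc1ccc(N2[C@H](C3CCCC3)C[C:6]([N:1]3[CH2:3][CH2:2][CH:7]([C:9](=O)N4CCC(O)CC4)[CH2:4][CH2:5]3)=[N:8]2)cc1Cl`. The moving part is the ring read as C5-C4-C7-C2-C3-N1, closed by the bond from N1 back to C5. N1 is bonded to C6, which carries the double bond to N8, and the amide carbon C9 sits on C7. The step is a piperidine ring passing out of its chair. C9 on C7 is axial in the starting chair. The neural network potential OrbMol v2 yielded both energies and geometries.

The forecaster began at N1 and reasoned that its lone pair was shared with the double bond at C6, which held the nitrogen almost flat. That flattening, it judged, softened the torsions around N1 and let the ring twist somewhat more easily than plain cyclohexane. It allowed a small charge for keeping the heterocycle on C6 aligned with the lone pair while the ring distorted, though it thought most of that alignment survived. The main effect it placed at C9 on C7, taking the starting chair for a poor chair with the axial amide carbon crowded by axial hydrogens across the ring. Leaving the chair relieved that crowding, it argued, and in the boat-like form the amide took a pseudo-equatorial site and swung clear. From the usual gap between a chair and a boat-like form it subtracted the relieved crowding and a little for the flattened nitrogen, and it trimmed the cyclohexane barrier in the same way.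

The potential stands in for ωB97M-V in def2-TZVPD. The two minima are a chair and a boat-like form. At the transition state the total pucker of the ring comes to 0.60 Å; it is 0.55 Å in the chair and 0.75 Å in the boat-like form. The tilt about C6-N1, counted from flat, measures about 10° at the saddle. Gas-phase electronic energy is meant, measured from the starting form, if nothing else is said. The step takes a climb of 4.2 kcal/mol in electronic energy to the saddle point, alongside a free energy barrier of 5.0 kcal/mol at 298 K (Grimme's treatment of low modes). The path began from one starting conformer. The forecast of 9.0 kcal/mol for the barrier in electronic energy proved 4.8 kcal/mol too high. Now for the far end of the step. The end lies 1.1 kcal/mol above the start in electronic energy. The boat-like form then faces 3.1 kcal/mol in electronic energy for the reverse step. The free energy of the step at 298 K comes to 2.3 kcal/mol. On the end minus the start in electronic energy the forecaster offered 3.6 kcal/mol, which is 2.5 kcal/mol too high. Keep the amide on C7 in view when you compare this ring with its relatives. A chair with an axial group need not be the lower of the ring's two chairs. The other chair lies beyond this step and was not calculated.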